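In `C[c:6]1[n:4][cH:3][c:8](N)[n:2]1N>>C[C:6]1=[N:4][CH:3]1/[C:8](N)=[N:2]/N`, the bond C6-C3 has to be made and the bond N2-C6 has to be broken. Steps of two public data sets, computed anew, with the same pattern of forming, breaking and order-changing bonds between the same elements make up its class. The reactant `C[c:6]1[n:4][cH:3][c:8](N)[n:2]1N` is an imidazole, a five-membered ring that runs N2, C6, N4, C3, C8 and back to N2. Its two ring nitrogens, N2 and N4, are both bonded to C6, which carries a methyl group. C3 carries one hydrogen, C8 an amino group, and N2 a second amino group through a nitrogen-nitrogen bond; N4 carries no substituent. C6 and C3 are not neighbours in this ring: they are the two carbons bonded to N4. The new bond C6-C3 links these two ring partners of N4, and the loss of N2-C6 opens the five-membered ring between N2 and C6. Drawn in a Kekulé form, the imidazole has its double bonds at C8-C3 and C6-N4. C8-C3 drops to a single bond, and N2-C8 rises to a double bond. C6-N4 stands as a double bond and C3-N4 as a single bond on both sides of the arrow. No atom enters or leaves and no hydrogen changes place, so the step is an isomerisation of one molecule. The product `C[C:6]1=[N:4][CH:3]1/[C:8](N)=[N:2]/N` holds a new three-membered ring of C3, N4 and C6, an azirine. C6 in that ring bears the methyl group, and C3 bears its hydrogen and, as a side chain, C8, which now has the amino group and the double bond to N2, with N2 still bearing its amino group. Gas phase, electronic energies, barriers from the minimum at the reactant end of the path; the geometries come from B3LYP-D3(BJ)/def2-SVP. This step's barrier is 89.5 kcal/mol at M06-2X/def2-TZVP and 88.3 kcal/mol at ωB97M-V/def2-TZVP: it moves by -1.2 kcal/mol. The class's own record, 52 steps computed alike: a median move of -1.0 kcal/mol, eight of ten from -1.5 kcal/mol to -0.6 kcal/mol: this step lies inside that span. For a next step of this class computed alike: add the class's median to the barrier at M06-2X/def2-TZVP and allow for 0.5 kcal/mol: in eight of ten or more of these steps the sum lay that near the barrier at ωB97M-V/def2-TZVP. On this step itself 89.5 kcal/mol with the median added gives 88.5 kcal/mol, 0.2 kcal/mol from the 88.3 kcal/mol at ωB97M-V/def2-TZVP: within that allowance; without the median added the miss is 1.2 kcal/mol; this step is one of the 52 steps counted.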